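How high is the barrier for the addition of `[CH:7]#[C:4]OC` to `[CH2:3]=[S+:6][O-:1]`, and how far does that number differ between the levels of theory applied to this step?

At the saddle point the reacting atoms form a ring of five atoms: C3, S6, O1, C7 and C4. In `[CH2:3]=[S+:6][O-:1]`, C3 is joined to S6 by a double bond and S6 is joined to O1, with the positive charge on S6 and the negative charge on O1. In `CO[C:4]#[CH:7]`, a triple bond joins C4 and C7, the methoxy group stands on C4, and C7 carries a hydrogen. Two bonds form: C3-C4 and O1-C7. C3-S6 drops to a single bond, and the triple bond C4-C7 drops to a double bond. The product `CO[C:4]1=[CH:7][O:1][S:6][CH2:3]1` is a five-membered ring of C3, C4, C7, O1 and S6, with the methoxy group still on C4.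

The saddle point and the minima on both sides were optimised at B3LYP-D3(BJ)/def2-SVP. Single points at M06-2X/6-31G(d) and at ωB97X-D/def2-TZVP then use those structures unchanged. What does going from the geometry's own level to each of these two do to the barrier? How high is the barrier at each level? And what reaction energy belongs to each?

Unless something else is named, an energy here is an electronic energy at B3LYP-D3(BJ)/def2-SVP in the gas phase, and a barrier is counted from the separated molecules. Take the shifts one level at a time, in the order just named. For the first of the two single-point levels, set against B3LYP-D3(BJ)/def2-SVP, M06-2X/6-31G(d)//B3LYP-D3(BJ)/def2-SVP raises the barrier, counted from the separated molecules, by 3.1 kcal/mol, both in electronic energy in the gas phase. For the remaining level, set against B3LYP-D3(BJ)/def2-SVP, ωB97X-D/def2-TZVP//B3LYP-D3(BJ)/def2-SVP raises the barrier, counted from the separated molecules, by 11.7 kcal/mol, both in electronic energy in the gas phase.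

With the shifts stated, the barrier heights come next, beginning from the level of the geometry. Keeping the structures of the saddle point and of the minima on both sides as B3LYP-D3(BJ)/def2-SVP gave them, the barrier in electronic energy above the separated molecules in the gas phase is 12.6 kcal/mol at B3LYP-D3(BJ)/def2-SVP, 15.7 kcal/mol at M06-2X/6-31G(d) and 24.3 kcal/mol at ωB97X-D/def2-TZVP.

Now the reaction energies, in the same order of levels, for the step from the two reactants to the ring product. The step carries a -69.0 kcal/mol reaction energy in electronic energy between the separate, relaxed molecules of the two sides at B3LYP-D3(BJ)/def2-SVP in the gas phase. Next in the order stands a -74.0 kcal/mol reaction energy in electronic energy between the separate, relaxed molecules of the two sides at M06-2X/6-31G(d)//B3LYP-D3(BJ)/def2-SVP in the gas phase. Last comes a -55.0 kcal/mol reaction energy in electronic energy between the separate, relaxed molecules of the two sides at ωB97X-D/def2-TZVP//B3LYP-D3(BJ)/def2-SVP in the gas phase.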